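The bonds to be made and broken can be read by their atom labels from the reaction as drawn: `COC(=O)[C@@H:2]([CH3:5])[S@:3](C)=[O:1]>>COC(=O)[CH:2]=[CH2:5].C[S:3][OH:1]`. As drawn, from left to right, this step is a sulfoxide syn elimination. H5-O1 forms, while H5-C5 and C2-S3 break: H5 passes from C5 to O1, and C5-C2 rises to a double bond. On the left stands one molecule, a methyl ester. Its C2 bears the ester group, one hydrogen, C5 and S3. C5 is a methyl carbon holding H5 and two other hydrogens. S3 bears a methyl group and a double bond to O1, and both S3 and C2 are drawn with a set configuration. On the right stand two molecules. Methyl acrylate has the ester group on C2, and C5 is a methylene end. Methanesulfenic acid has S3 joined to its methyl group and by a single bond to O1, which carries the former H5. By reaction energy is meant the difference between the separate, relaxed molecules of the two sides; both levels are run on one set of geometries, from B3LYP-D3(BJ)/def2-SVP; electronic energies in the gas phase are used throughout. This step's reaction energy reads 16.0 kcal/mol at M06-2X/def2-TZVP and 17.8 kcal/mol at ωB97M-V/def2-TZVP: a shift of +1.8 kcal/mol. Among the 87 steps counted for this class, the median shift is +1.9 kcal/mol and eight of ten fall between +1.5 kcal/mol and +2.3 kcal/mol; this step is among those counted and lies inside that span. For a further step in this class, add 1.9 kcal/mol to the value at M06-2X/def2-TZVP, and the result estimates that step's reaction energy at ωB97M-V/def2-TZVP, with a margin of 0.4 kcal/mol, that span's farthest reach from its median; it is the shift's spread that the margin measures: how near either level comes to the true value is another matter. Applied to this step, the rule turns 16.0 kcal/mol into 17.9 kcal/mol (plus 1.9 kcal/mol); the calculation at ωB97M-V/def2-TZVP has 17.8 kcal/mol; the two values lie 0.1 kcal/mol apart, inside the margin.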